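The reactant `[H]/[N:1]=[CH:2]/[O:4][CH2:8][C:5]#[N:6]` is an open chain. At one end stands an imine nitrogen, N1, which carries a hydrogen and is doubly bonded to C2. C2 bears the ether oxygen O4, and O4 is joined to the methylene carbon C8. C8 in turn carries a cyano group, in which C5 is triply bonded to the terminal nitrogen N6. The product `[N:6](=[C:5]=[CH2:8])[NH:1][CH:2]=[O:4]` holds the same atoms in another connection. N1-N6 forms and O4-C8 breaks. N1-C2 drops to a single bond and C2-O4 rises to a double bond, so that a formyl group appears on N1. C8-C5 rises to a double bond, and C5-N6 is drawn as a double bond in the product, so the cyano group has become a cumulated unit that ends in the methylene carbon. The six reacting atoms N1, C2, O4, C8, C5 and N6 form a ring at the transition state.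

From the structures alone, the forecaster reasoned that the electrons could circulate around this one cyclic array. It therefore expected a single passage with no stable species between the two ends. On the height of the climb, the forecaster argued that the newly made carbonyl group should supply a strong driving force. Against this, the forecaster held that the cyano group would be a reluctant partner and that a nitrogen-nitrogen single bond should be inherently weak. The barrier was therefore expected to exceed that of a plain rearrangement of an ether to a carbonyl compound through a ring of this size. On the sequence, the forecaster thought that the lone pairs on oxygen would assist the cleavage of the polar carbon-oxygen bond. The forecaster judged that the nitrogen-nitrogen bond would bring little stabilization and would be hard to make at long distance. The breaking bond was thus expected to run in front of the forming one. A step both strongly driven and intrinsically difficult should, the forecaster reasoned, place its transition state midway between the ends.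

Two conventions are needed to follow the path. For the energies, what follows is electronic energy at B3LYP-D3(BJ)/def2-SVP in the gas phase wherever nothing else is named, with each barrier counted from the minimum at the reactant end of the path. For the bonds, by bond order is meant the Wiberg bond order in the IAO basis, by charge the IAO charge.

The place to look is the middle of the stretch, where the two ends of the chain face each other across the ring while the oxygen and the methylene carbon part: 50% into the stretch of the path in which the bonds change, the electronic energy at B3LYP-D3(BJ)/def2-SVP in the gas phase stands at 60.0 kcal/mol above the minimum at the reactant end of the path; N1-N6 is 1.98 Å long (bond order 0.41), O4-C8 is 2.14 Å long (0.31). The top of the profile lies close by, and the calculation gives a barrier of 60.2 kcal/mol in electronic energy above the minimum at the reactant end of the path at B3LYP-D3(BJ)/def2-SVP in the gas phase. On the same geometries the calculation gives a barrier of 68.0 kcal/mol in electronic energy above the minimum at the reactant end of the path at ωB97M-V/def2-TZVP//B3LYP-D3(BJ)/def2-SVP in the gas phase. As to the height, the blind forecast of 38.0 kcal/mol for the barrier in electronic energy above the minimum at the reactant end of the path at B3LYP-D3(BJ)/def2-SVP in the gas phase came out 22.2 kcal/mol too low. As to where the summit lies, the blind forecast that the transition state would be central holds: judged by how far the bond changes have come, the transition state is central. On the sequence of the two bonds, the forecast that O4-C8 would change before N1-N6 along the path holds: along the path N1-N6 lags behind O4-C8.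

What remains to inspect is the product end, where the new link between the two nitrogen atoms and the gap between oxygen and carbon can be read again: 96% into the stretch of the path in which the bonds change, the electronic energy at B3LYP-D3(BJ)/def2-SVP in the gas phase stands at 43.3 kcal/mol above the minimum at the reactant end of the path; N1-N6 is 1.48 Å long (bond order 0.94), O4-C8 is 2.53 Å long (0.03). At this level the path is still far above the reactant minimum with the bond changes nearly complete, which goes against the guess of a strongly driven step. On the shape of the whole profile, the blind forecast that the path would run in one stage holds: the path runs in one stage.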